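What could the forecaster see? It had the structures, the bonds that change, the level, the medium and the question asked. Hidden from it was every number of the calculation. Anything it said about heights and distances came from drawings alone. The step in question is `N#C[C:3]1=[C:5](Br)[O:1][C:4](=[O:10])[C:8]1=[O:7]>>N#C[C:3]([C:5](Br)=[O:1])=[C:8]=[O:7].[C-:4]#[O+:10]`. As drawn, from left to right, this step is a loss of carbon monoxide from a furan-2,3-dione to an alpha-oxoketene.

What can be read from the drawing alone? The reactant has a five-membered ring. C3 bears the cyano group and C5 bears the bromine. C4 is bonded to O1 and to C8, and it carries O10 as a carbonyl oxygen. The bonds O1-C4 and C4-C8 break in this step, so C4 leaves with O10 as carbon monoxide. O1-C5 rises to a double bond, C8-C3 rises to a double bond, C4-O10 rises to a triple bond, and C3-C5 drops to a single bond. The drawing is silent on how far each bond has gone at the top of the climb and on how high that climb is. Those two questions went to the forecaster.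

The forecaster reasoned that C4-C8 would be the weak link because it joined two carbonyl carbons. It expected that bond to be well stretched at the saddle point. The forecaster judged O1-C4 intrinsically stronger, so it should lag and be stretched only slightly beyond its length in the reactant. The forecaster thought the cyano group on C3 and the bromine on C5 would help by stabilizing the emerging chain. It reasoned that the pi system of the ring would let the electrons redistribute smoothly, which should keep the barrier moderate. The forecaster concluded that the transition state would be central, since one bond would be largely broken while the other would only be starting to go.

What does the calculation say, then? The frame has to be fixed at the outset: what follows is electronic energy at ωB97M-V/def2-TZVP on geometries from B3LYP-D3(BJ)/def2-SVP in the gas phase, with each barrier counted from the reactant at its lowest located minimum, wherever nothing else is named. What does the whole change cost? The balance comes out as a reaction energy that comes to 4.7 kcal/mol in electronic energy between the separate, relaxed molecules of the two sides at ωB97M-V/def2-TZVP//B3LYP-D3(BJ)/def2-SVP in the gas phase. Does the surrounding medium matter for the climb? The barrier, counted from the reactant at its lowest located minimum, rises by 1.8 kcal/mol on the way from the gas phase into the SMD (solvation model based on density) continuum model of acetonitrile, at B3LYP-D3(BJ)/def2-SVP, in electronic energy. The barrier, counted from the reactant at its lowest located minimum, moves by 0.7 kcal/mol on the way from the gas phase into a conductor-like polarizable continuum model of toluene, at B3LYP-D3(BJ)/def2-SVP, in electronic energy: the two values count as about the same. How high is the climb itself, and how much of that answer depends on the method chosen? Keeping the structures of the saddle point and of the minima on both sides as B3LYP-D3(BJ)/def2-SVP gave them, the barrier in electronic energy above the reactant at its lowest located minimum in the gas phase is 18.9 kcal/mol at B3LYP-D3(BJ)/def2-SVP, 22.8 kcal/mol at PBE0-D3(BJ)/def2-TZVP, 23.5 kcal/mol at ωB97X-D/def2-SVP, 20.4 kcal/mol at ωB97X-D/def2-TZVP and 18.6 kcal/mol at ωB97M-V/def2-TZVP. The blind forecast of 31.0 kcal/mol for the barrier in electronic energy above the reactant at its lowest located minimum at ωB97M-V/def2-TZVP//B3LYP-D3(BJ)/def2-SVP in the gas phase proved 12.4 kcal/mol too high.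

Then the distances. What has to be known here is how far each breaking bond has stretched at the saddle point. For the carbon-oxygen bond the optimised structures have O1-C4 measuring 1.42 Å at the reactant end of the path and O1-C4 measuring 2.19 Å at the transition state. The forecast of 1.52 Å for O1-C4 proved 0.67 Å too short. For the carbon-carbon bond the same structures have C4-C8 measuring 1.56 Å at the reactant end of the path and C4-C8 measuring 2.00 Å at the transition state. The forecast of 2.05 Å for C4-C8 proved 0.05 Å too long, which counts as a hit.

A distance is a static quantity, and the motion across the top still has to be asked about. The saddle point carries a single imaginary frequency of 251i cm-1. Of the stretching of the two breaking bonds in the imaginary mode, C4-C8 makes up 80%.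

How much bonding survives in these stretched bonds? For that question, by bond order is meant the Wiberg bond order in the IAO basis, by charge the IAO charge, at B3LYP-D3(BJ)/def2-SVP. The saddle point has O1-C4 with a bond order of 0.16 at the transition state and C4-C8 with a bond order of 0.41. The bonds of the emerging chain need the same check, and there the same point has O1-C5 with a bond order of 1.72, C8-C3 with a bond order of 1.33 and C3-C5 with a bond order of 1.14. The departing carbon carries a charge of 0.47 e on C4 at the reactant end of the path and a charge of 0.31 e on C4 at the transition state.

Does the path pause anywhere on the way? Along the path the bonds change in one stage, and along the path O1-C4 changes before C4-C8. That leaves the look of the transition state, and this needs a measure of progress. O1-C4 has covered 83% of the way to its product bond order at the transition state, and C4-C8 has covered 53% of the way to its product bond order. The two breaking bonds have made 68% of their change in bond order on average. The blind forecast that the transition state would be central does not hold: the saddle point is late.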